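The question is which bonds change in `[C-:4]#[O+:6].C/C=[C:9](\O)[NH:2]C>>C/C=[C:9](\O)[C:4](=[O:6])[NH:2]C`, and what two kinds of calculation on one set of geometries give for the barrier of this step. The bonds to make are C4-C9 and N2-C4, the bond to break is N2-C9, and C4-O6 drops to a double bond. In this step, as in every member of its class, a carbon-carbon bond forms, a carbon-nitrogen bond forms, a carbon-nitrogen bond breaks and a carbon-oxygen triple bond becomes a double bond; the members are steps that start from two molecules, all from a public data set and recomputed here. Membership goes by the changing bonds and by which of them share an atom, not by what else the molecules bear; the largest member has 10 non-hydrogen atoms. One reactant is carbon monoxide, two atoms joined by a triple bond, with the formal negative charge on C4 and the formal positive charge on O6. The other reactant is an open chain with six non-hydrogen atoms and no formal charges. Its atom C9 carries a hydroxyl group, N2, and a double bond to a carbon that bears a methyl group and one hydrogen. Its atom N2 carries C9, a methyl group and one hydrogen. In the product, C4 stands between C9 and N2: C9 now bears C4 where N2 stood, and C4, O6 and N2 now form an amide group, with the formal charges gone. At the saddle point, three of the four labelled atoms, C4, C9 and N2, form a ring, and O6 lies outside it. Both barriers are electronic energies in the gas phase, counted from the separated molecules, on geometries from B3LYP-D3(BJ)/def2-SVP. 67.4 kcal/mol at B3LYP/def2-SVP, 64.3 kcal/mol at B3LYP-D3(BJ)/def2-SVP: this step's barrier moves by -3.1 kcal/mol between the two. Its class, 68 steps computed alike, has a median of -3.4 kcal/mol for that change, with eight of ten from -4.0 kcal/mol to -2.9 kcal/mol: this step lies inside that span. For a next step computed alike expect the barrier at B3LYP-D3(BJ)/def2-SVP within 0.6 kcal/mol of its barrier at B3LYP/def2-SVP plus the class's median: eight of ten or more of the counted steps lay inside. With nothing added this step's barrier at B3LYP/def2-SVP lies 3.1 kcal/mol from the one at B3LYP-D3(BJ)/def2-SVP; the class's median brings it to 64.0 kcal/mol, which is 0.3 kcal/mol off: within the allowance. This step belongs to the 68 steps counted. B3LYP-D3(BJ)/def2-SVP puts this step's barrier too low: on the same geometries ωB97M-V/def2-TZVP gives 77.1 kcal/mol.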